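Start with what the forecaster could see, and what stayed hidden. It had the two drawn structures, `C[CH:6](C)[C:3](=O)/[CH:7]=[CH:4]/N` and `C[CH:6](C)[C@H:4](N)[CH:7]=[C:3]=O`, the list of bonds that change, the level and the medium. It had no number from the calculation.

What do the drawings tell you? The isopropyl carbon C6 sits on the carbonyl carbon C3. In the product it sits on C4, the carbon that bears the amino group. C7 lies between C3 and C4. C6-C3 breaks and C6-C4 forms. C3-C7 rises to a double bond, and C7-C4 drops to a single bond. The reacting atoms C6, C3, C7 and C4 close a ring of four atoms at the saddle point.

Now the forecast. The forecaster reasoned that an alkyl carbon bridging both ends of a three-carbon chain would find no easy orbital pathway, so it expected a barrier above those of simple hydrogen shifts. The forecaster thought the amino group would give no relief. Its donation was expected to stabilise the conjugated reactant and to make C4 a poorer partner for the incoming carbon. The forecaster judged that the branched migrating carbon could carry some radical or cationic character, and it expected only a small help from that. The product would give up the conjugation of the reactant, so the forecaster concluded that the step should run uphill. From that it inferred a transition state on the product side. There the old bond should be stretched considerably, and the new bond was expected to be somewhat shorter but still long.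

Turn to the optimised saddle point. Where is the migrating carbon? The new contact comes out as C6-C4 at 2.27 Å at the transition state. The forecast of 2.15 Å for C6-C4 is 0.12 Å shorter than the calculated value and counts as a hit. The bond being given up appears as C6-C3 at 2.16 Å. On that second distance, the forecast of 2.30 Å for C6-C3 is 0.14 Å longer than the calculated value and counts as a hit. The guess that the new bond would be shorter than the old one does not hold, however: C6-C4 is the longer of the two.

How high is the climb? A convention comes before any energy: barriers are counted from the minimum at the reactant end of the path; unless something else is named they are given in electronic energy, in the gas phase, at ωB97M-V/def2-TZVP//B3LYP-D3(BJ)/def2-SVP. With it in place, the calculation finds a barrier in electronic energy above the minimum at the reactant end of the path at ωB97M-V/def2-TZVP//B3LYP-D3(BJ)/def2-SVP in the gas phase that comes to 75.3 kcal/mol. For this height, the blind forecast of 55.0 kcal/mol for the barrier in electronic energy above the minimum at the reactant end of the path at ωB97M-V/def2-TZVP//B3LYP-D3(BJ)/def2-SVP in the gas phase lies 20.3 kcal/mol under the calculated value.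

How far have the bonds come at the top? One more convention: charges are IAO charges and bond orders are Wiberg bond orders in the IAO basis, at B3LYP-D3(BJ)/def2-SVP. For the forming bond, C6-C4 stands at 34% of its change in bond order at the transition state. For the breaking bond, C6-C3 stands at 61% of its change in bond order. Averaged, the two forming and breaking bonds have made 47% of their change in bond order on average. That leaves the place of the saddle point on the path: the blind forecast that the transition state would be late does not hold: the transition state is central.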